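Problem. Consider the rearrangement `[H]/N=[C:1]1/[C:6](C)(C)[C@H:7]1N>>[H]/N=[CH:1]/[C:7](N)=[C:6](C)C`, in which a three-membered ring bearing an exocyclic imine becomes an open chain. How high is the barrier, and what kind of transition state does the step have? The convention for the answer: barriers are counted from the reactant as the data set optimised it on its own; unless something else is named they are given in electronic energy, in the gas phase, at B3LYP-D3/TZVP. The RGD1 data set reports no path followed from this saddle point at a DFT level; it assigned the saddle point to this reaction with a trained classifier; the energies, at B3LYP-D3/TZVP, are the set's own, and the bond orders and charges are ours, at B3LYP-D3(BJ)/def2-SVP on the set's geometries.

Solution. What has to be known to begin with is which bonds change, and that can be read off the two structures. In the reactant, C1, C6 and C7 make up the ring; C1 carries the imine nitrogen, C6 carries two methyl groups, and C7 carries the amino group and H7. In the product the ring is gone. C6-C1 breaks, C7-H7 breaks, C1-H7 forms, and C7-C6 rises to a double bond. The reacting atoms C1, C6, C7 and H7 form a ring of four atoms at the saddle point.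

What would one say about the cost from the structures alone? The forecaster reasoned that the imine nitrogen could take up electron density as the ring bond lengthens. It reasoned that C6 would then become somewhat cationic, and that the two methyl groups should stabilise this. The forecaster argued that the amino group would donate into the emerging double bond, so that both substituent patterns should reduce the cost. It expected an awkward geometry for the hydrogen shift to keep the barrier from being small.

What does the climb come to? The calculation gives a 70.4 kcal/mol barrier in electronic energy at B3LYP-D3/TZVP in the gas phase (above the reactant as the data set optimised it on its own). On the barrier: the blind forecast of 37.0 kcal/mol for the barrier in electronic energy at B3LYP-D3/TZVP in the gas phase (above the reactant as the data set optimised it on its own) came out 33.4 kcal/mol too low.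

Is the step at least paid back on the product side? The calculation gives a reaction energy of -25.7 kcal/mol in electronic energy at B3LYP-D3/TZVP in the gas phase (between the molecules of the two sides, each as the data set optimised it on its own). For the way back it gives a reverse barrier in electronic energy at B3LYP-D3/TZVP in the gas phase (above the product as the data set optimised it on its own) that comes to 96.1 kcal/mol.

Next, what does the saddle point look like? The forecaster expected the ring bond to be well broken there, because it thought that the cationic character at C6 would develop early. It expected the bond from C7 to the hydrogen to be stretched beyond a normal bond, with the transfer to C1 less advanced.

The geometry of the calculation has lengths of 1.38 Å for C1-H7 and 1.35 Å for C7-H7 and 2.41 Å for C6-C1 at the transition state. On the carbon-hydrogen bond that breaks: the forecast of 1.35 Å for C7-H7 came out exactly right, which counts as a hit. On the ring bond: the forecast of 2.15 Å for C6-C1 came out 0.26 Å too short.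

Lengths of different kinds of bond are hard to set side by side, and a sceptic asks for a common scale. For that, the charges are IAO charges and the bond orders are of Wiberg's kind, in the IAO basis, at B3LYP-D3(BJ)/def2-SVP on the data set's geometries. On the hydrogen: C7-H7 has made 54% of its change in bond order at the transition state, and C1-H7 has made 46% of its change in bond order. On the ring bond: C6-C1 has made 59% of its change in bond order. The calculation also gives a bond order of 1.25 for C7-C6.

Does C6 carry positive charge at the saddle point? The calculation gives a charge of -0.14 e on C6 and a charge of 0.04 e on C1. By this measure, the forecaster's guess that C6 would become somewhat cationic does not hold. The hydrogen between the two carbons shows a charge of 0.17 e on H7.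

What kind of transition state is it, then? On the average of the bonds: the three forming and breaking bonds have made 53% of their change in bond order on average, and this is a central transition state.

Answer: a barrier of 70.4 kcal/mol in electronic energy at B3LYP-D3/TZVP in the gas phase (above the reactant as the data set optimised it on its own); a central transition state.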